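`CC(=O)O/[C:6](=[C:1](\C)[N-:2][N+:4]#[C:5]C)[CH3:9]`

What does it cost to carry one hydrogen from C9 to C5? The structures to start from: `CC(=O)O/[C:6](=[C:1](\C)[N-:2][N+:4]#[C:5]C)[CH3:9]>>CC(=O)O[C:6](/[C:1](C)=[N:2]\[N:4]=[CH:5]\C)=[CH2:9]`. The step drawn here, read from left to right, is a [1,6] shift of hydrogen from a methyl group, cis to the dipole on the far carbon of the vinyl group, to the nitrile carbon of an N-vinyl nitrile imine, giving an azine. This shift is one of two rival steps of this nitrile imine, and this calculation does not show it to beat the other, ring closure to a 4H-pyrazole.

What has to change? In the drawing, C9 is a methyl carbon on C6, and C6 also bears the acetate oxygen and a double bond to C1. C1 carries a methyl group and N2. N2 has the formal minus charge and is joined to N4, which has the formal plus charge and a triple bond to C5, and C5 carries a methyl group. One bond forms, H9-C5, and one breaks, H9-C9. Around them the drawing rearranges: C9-C6 rises to a double bond, C6-C1 drops to a single bond, C1-N2 rises to a double bond, and N4-C5 goes from triple to double.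

The drawing alone leaves the route open. Does the path pause at an intermediate on the way? In the calculation, the path runs in one stage, with a single imaginary frequency of 1251i cm-1.

Where, then, does H9 sit at the top of that path? A length needs its end points for comparison. The path starts from an H9-C9 distance of 1.10 Å at the reactant end of the path and finishes with an H9-C5 distance of 1.10 Å at the product end of the path. Between them, the optimised structure has lengths of 1.38 Å for H9-C5 and 1.35 Å for H9-C9 at the transition state.

Lengths are one measure of the shift, and there is a second. By bond order is meant the Wiberg bond order in the IAO basis, by charge the IAO charge, at B3LYP-D3(BJ)/def2-SVP. How far has each bond come on that scale? H9-C5 has made 46% of its change in bond order at the transition state, and H9-C9 has made 48% of its change in bond order. Does one of the two run ahead of the other? At the transition state, H9-C9 and H9-C5 are about equally far along. And where does this structure lie between reactant and product? The transition state is central.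

What charge does H9 carry on its way across? The calculation has H9 with a charge of 0.15 e at the reactant end of the path and H9 with a charge of 0.13 e at the transition state.

Now the cost itself. Unless something else is named, an energy here is an electronic energy at ωB97M-V/def2-TZVP on geometries from B3LYP-D3(BJ)/def2-SVP in the gas phase and a barrier is counted from the minimum at the reactant end of the path. Carrying H9 across takes a barrier that comes to 21.6 kcal/mol in electronic energy above the minimum at the reactant end of the path at ωB97M-V/def2-TZVP//B3LYP-D3(BJ)/def2-SVP in the gas phase. And where does the step end? The path closes with a reaction energy of -26.8 kcal/mol in electronic energy between the minima at the two ends of the path at ωB97M-V/def2-TZVP//B3LYP-D3(BJ)/def2-SVP in the gas phase.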